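Start with the groups around the reacting atoms in `c1(nc([c:7]s1)N(C(=O)c1c2[nH]c(oc2ccc1)=O)C[CH:6]=[CH2:5])C>>c1cc(c2c(oc(=O)[nH]2)c1)C(N1c2[c:7](sc(C)n2)[CH2:5][CH:6]C1)=O`. C7 is a thiazole ring carbon with an open valence, and its neighbours are the ring sulfur and the ring carbon that bears the amide nitrogen. That nitrogen carries an allyl group, whose C5-C6 double bond ends in the methylene carbon C5, and also the carbonyl group attached to the benzoxazolone. C5-C7 forms, and C5-C6 falls to a single bond, which leaves the open valence on C6 in the product. The step is a closure of a six-membered ring by an aryl radical onto an allyl group.

The forecaster reasoned that an aryl-type radical on this ring would be very reactive. It expected a strongly exothermic step and an early transition state. The forecaster thought attack at the unsubstituted carbon C5 would be easy. The forecaster argued that the electron-poor radical should be somewhat electrophilic, which should help addition to a simple alkene. Against this, the forecaster reasoned that the tether would have to bring C5 to the radical orbital at a proper angle. It argued that the five-membered ring would splay its outer angles and turn the nitrogen away from C7. It also expected the amide to have to twist, with the benzoxazolone carbonyl group restricting that motion. The forecaster concluded that the barrier should lie above that of a plain aryl radical adding to an alkene. It expected C5-C7 to stay long at the saddle point, slightly shortened by the ring constraint.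

How long are these bonds in the calculation? The reactant has C5-C6 of length 1.32 Å at the start of the path. The saddle point shows C5-C7 at 2.46 Å at the transition state and a C5-C6 distance of 1.34 Å at the saddle. The guess of 2.32 Å for C5-C7 is 0.14 Å shorter than the calculated value. The product has C5-C7 at 1.50 Å in the path's last minimum and a C5-C6 distance of 1.49 Å at the path's product end.

Both energies and geometries were obtained with OrbMol v2, which is a neural network potential. As for the energies, the measure is gas-phase electronic energy, from the starting minimum. The climb comes out as a barrier of 1.8 kcal/mol. The blind guess of 8.0 kcal/mol for the barrier lies 6.2 kcal/mol over the calculated value. The closed ring comes with a reaction energy of -45.1 kcal/mol, between the two end minima. The path was followed from a single initial conformer. The potential approximates ωB97M-V in def2-TZVPD.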